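Look at the starting material with me, `C1CCC(/[CH:1]=[CH:6]/[CH:8]=[CH:4]\[CH:9]=[CH2:2])C1`. What sits on the reacting atoms? C1 carries a cyclopentyl ring and one hydrogen, while C2 at the other end of the chain is a plain methylene end. Between them run C6, C8, C4 and C9, each with a single hydrogen. The chain is drawn with three double bonds, and the middle one, C4-C8, is the cis one. Now look at what comes out, `C1CCC([C@H:1]2[CH2:2][CH:9]=[CH:4][CH:8]=[CH:6]2)C1`. One bond forms, C2-C1, so a ring closes. In the drawing C2-C9, C4-C8 and C6-C1 each drop to a single bond. C9-C4 and C8-C6 each rise to a double bond.

What would you say from the drawings alone? A forecaster who saw only the structures tried this. The forecaster reasoned that the cis middle double bond should bring the two chain ends within reach of each other. It reasoned that the cyclopentyl group, a plain alkyl group, could not alter the electronic character of the closure. The forecaster thought that the unsubstituted methylene end would leave the two ends free of one another. The forecaster therefore expected a barrier close to that of a simple parent triene. On the position, the forecaster pictured a new bond still long at the top and a partly rearranged set of double bonds, so it guessed a central transition state. The forecaster also argued that the new bond and the shifting double bonds would go along with each other over one transition state, so the path should run in one stage.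

Now walk the path from the reactant end. Two conventions are needed: the level is B3LYP-D3(BJ)/def2-SVP in the gas phase and the energies are given in electronic energy, unless something else is named; a barrier is counted from the minimum at the reactant end of the path. And for the bonds, the bond orders are of Wiberg's kind, in the IAO basis.

Where do you look as the climb goes on? Keep your eye on the gap between the two chain ends: at 26% of the stretch of the path in which the bonds change the electronic energy at B3LYP-D3(BJ)/def2-SVP in the gas phase is 15.7 kcal/mol above the minimum at the reactant end of the path, with C2-C1 at 2.51 Å (bond order 0.17).

How high is the top? The calculation finds a 19.6 kcal/mol barrier in electronic energy above the minimum at the reactant end of the path at B3LYP-D3(BJ)/def2-SVP in the gas phase. On the same geometries the second method yields a 22.9 kcal/mol barrier in electronic energy above the minimum at the reactant end of the path at ωB97M-V/def2-TZVP//B3LYP-D3(BJ)/def2-SVP in the gas phase. Against that height, the blind forecast of 29.0 kcal/mol for the barrier in electronic energy above the minimum at the reactant end of the path at B3LYP-D3(BJ)/def2-SVP in the gas phase lies 9.4 kcal/mol over the calculated value.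

Where along the bond changes does the top lie? In the computed path the transition state lies at 47% of the stretch of the path in which the bonds change. The blind forecast that the transition state would be central holds: judged by how far the bond changes have come, the transition state is central.

And the shape of the path? The forecast that the path would run in one stage holds: the path has a single stage.

Go on to the product end and look once again at the same pair of carbon atoms, now ring neighbours: at 99% of the stretch of the path in which the bonds change the electronic energy at B3LYP-D3(BJ)/def2-SVP in the gas phase is 6.2 kcal/mol below the minimum at the reactant end of the path, with C2-C1 at 1.70 Å (bond order 0.95).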